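The bonds that have to be made and broken run between the labelled atoms of the reaction `CCC(=O)c1cc[c:7](-[c:5]2[n:9][o:1][c:4](=O)[o:2]2)cn1>>CCC(=O)c1cc[c:7]([N:9]=[C:5]=[O:2])cn1.O=[C:4]=[O:1]`. The step drawn here, read from left to right, is a loss of carbon dioxide from a dioxazolone to an isocyanate (the Lossen type). One bond has to form, C7-N9, and three have to break: C7-C5, N9-O1 and C4-O2.

The reactant is a pyridine with two substituents. The ring carbon next to the ring nitrogen bears a propanoyl group, a ketone with its carbonyl carbon bonded directly to the pyridine and an ethyl group on the far side of that carbonyl. C7 is the pyridine carbon para to the carbon that bears this ketone. Its two neighbours in the pyridine are unsubstituted ring carbons, and one of these stands between C7 and the ring nitrogen. C7 carries the dioxazolone through C7-C5, a single bond that links one ring to the other.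

The dioxazolone is a five-membered ring that runs from C5 through N9, O1, C4 and O2 back to C5. As drawn, C5 is joined to N9 by a double bond and to O2 and C7 by single bonds. N9 has no substituent of its own: its two neighbours are C5 and O1. O1 bridges N9 and C4, and O2 bridges C4 and C5. C4 is the ring's carbonyl carbon, with an exocyclic oxygen and the two ring oxygens around it.

Reading across the arrow, the pyridine ends up on N9, so C7-N9 forms and C7-C5 breaks. The five-membered ring comes apart at two places: N9-O1 breaks, and C4-O2 breaks. C5, N9 and O2 stay with the pyridine as the isocyanate, where C5-O2 rises to a double bond. The double bond drawn between ring carbon and ring nitrogen stands in the isocyanate as well. C4, O1 and the exocyclic oxygen leave as carbon dioxide, in which O1-C4 rises to a double bond. The propanoyl group and the pyridine ring appear unchanged on the right of the arrow.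

How far a bond has come means the share that it has made of its change in Wiberg bond order between the path's two ends; energies are electronic, at B3LYP-D3(BJ)/def2-SVP, in the gas phase, counted from the minimum at the reactant end of the path. The barrier comes to 42.1 kcal/mol, the reaction energy to -47.8 kcal/mol. The saddle point has C7-N9 at 2.16 Å (bond order 0.15), C7-C5 at 1.53 Å (bond order 0.85), N9-O1 at 1.91 Å (bond order 0.36) and C4-O2 at 2.21 Å (bond order 0.16). At the saddle point the four forming and breaking bonds have come 45% of their way on the mean; its class, 239 steps computed alike, has a median of 45%, with eight of ten from 44% to 46%: this step lies at that median. These steps split at their median reaction energy, -46.1 kcal/mol: the more downhill half has its saddle points at a median of 45%, the other half at 45%: within a point of each other: in this class the two halves do not part; this step is of the more downhill half. Three classes, computed alike and ordered by their median reaction energies, each with that median and, behind it, the median of how far the bonds have come at its saddle points: this step's class, 239 steps: -46.1 kcal/mol, 45%; a 1,3-dipolar cycloaddition of a nitrile oxide to an imine, 35 steps: -33.2 kcal/mol, 24%; a 1,3-silyl shift of an allylsilane, 146 steps: +4.1 kcal/mol, 51%. Within one point of the median of this step's class: there lie eight of ten or more of its steps, and so much a next step of the class has to allow for.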